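`C=C[C:1]#[N+:2][O-:8].C/[N:6]=[CH:4]/CC(F)F`

The ring of five reacting atoms at the saddle point runs through C1, N2, O8, C4 and N6, and it belongs to this reaction: `C=C[C:1]#[N+:2][O-:8].C/[N:6]=[CH:4]/CC(F)F>>C=C[C:1]1=[N:2][O:8][C@H:4](CC(F)F)[N:6]1C`. The step drawn here, read from left to right, is a 1,3-dipolar cycloaddition of a nitrile oxide to an imine. The nitrile oxide `C=C[C:1]#[N+:2][O-:8]` brings three of those atoms, C1, N2 and O8, in an unbranched row. C1 is triple-bonded to N2 and carries a vinyl group as its one substituent. N2 bears a formal positive charge, O8 bears a formal negative charge, and a single bond joins them. The carbon-carbon double bond of the vinyl group lies outside the reacting atoms and stands unchanged in the product. The imine `C/[N:6]=[CH:4]/CC(F)F` brings the other two atoms, N6 and C4, joined by a double bond. N6 carries a methyl group. C4 carries one hydrogen and a methylene group, and that methylene is bonded in turn to a carbon bearing two fluorines and one hydrogen. The fluorines therefore sit on the second carbon out from C4.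

Two new bonds join the molecules. C1-N6 forms between the carbon of the nitrile oxide and the nitrogen of the imine. O8-C4 forms between the oxygen of the nitrile oxide and the carbon of the imine. C1-N2 goes from a triple bond to a double bond as drawn. N6-C4 drops to a single bond. N2-O8 is drawn as a single bond on both sides of the arrow.

The product `C=C[C:1]1=[N:2][O:8][C@H:4](CC(F)F)[N:6]1C` contains a new five-membered ring of one oxygen, two nitrogens and two carbons, and neither formal charge remains. N6 now has three single bonds, to C1, C4 and its methyl group. C4 is now a stereocentre, drawn with one configuration, and bears O8, N6, its hydrogen and the fluorinated chain.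

In this class two molecules meet at the saddle point; level, geometries and harmonic frequencies: B3LYP-D3(BJ)/def2-SVP, gas phase; both barriers count from the separated molecules. The energy that vibrations keep at absolute zero, the zero-point energy, differs between starting point and saddle point: that difference is added. A correction of +1.0 kcal/mol leads from 2.7 kcal/mol in electronic energy to 3.7 kcal/mol with zero-point energy. 57 reactions counted for the class: a median correction of +0.8 kcal/mol, four in five between +0.5 kcal/mol and +1.4 kcal/mol. For a further reaction of the class: its electronic barrier plus 0.8 kcal/mol, margin 0.6 kcal/mol: enough in at least four of five counted reactions. For this reaction the sum is 3.5 kcal/mol, the computed barrier 3.7 kcal/mol: a gap of 0.2 kcal/mol, inside the margin.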